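Take nothing on trust; start from what is drawn at the reactant end of the path and read it atom by atom: `COC(OC)[CH2:6][OH:3].C[C:1](CF)=[O:8]>>COC(OC)[CH:6]=[O:3].C[C@@H:1](CF)[OH:8]`. In `COC([CH2:6][OH:3])OC`, C6 carries O3, H6, a second hydrogen and a carbon bearing two methoxy groups, and H3 sits on O3. In `C[C:1](=[O:8])CF`, C1 is double-bonded to O8 and carries a methyl group and a fluoromethyl group.

As drawn, from left to right, this step is an uncatalysed transfer of two hydrogens from an alcohol to a carbonyl group.

What has to change can be read off the two sides. H6 must leave C6 for C1, and H3 must leave O3 for O8. Two bonds form, H6-C1 and H3-O8, and two break, H6-C6 and O3-H3. C6-O3 rises to a double bond and C1-O8 drops to a single bond. On the right, C1 bears four different groups: methyl, fluoromethyl, the former H6 and O8 with the former H3 on it. The drawing gives the two sides and leaves the way between them open, and that way is what needs checking.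

Any number needs its terms. Here the level is B3LYP-D3(BJ)/def2-SVP in the gas phase, energies are told in electronic energy and a barrier is measured from the complex of the two partners, save where something else is named. Charges are IAO charges and bond orders are Wiberg bond orders in the IAO basis.

How far does H6 stand from C1 in the calculation, and how far H3 from O8? 3% into the stretch of the path in which the bonds change, the electronic energy at B3LYP-D3(BJ)/def2-SVP in the gas phase stands at 7.9 kcal/mol above the complex of the two partners; H6-C1 is 1.95 Å long (bond order 0.04), H3-O8 is 1.63 Å long (0.11), H6-C6 is 1.10 Å long (0.90), O3-H3 is 0.98 Å long (0.76).

Where does the transition state lie? The transition state comes at 45% of the stretch of the path in which the bonds change. And how high is it? The calculation finds a barrier that comes to 30.8 kcal/mol above the complex of the two partners, in electronic energy at B3LYP-D3(BJ)/def2-SVP in the gas phase. Beside it stands a barrier that comes to 36.8 kcal/mol above the complex of the two partners, in electronic energy at ωB97M-V/def2-TZVP//B3LYP-D3(BJ)/def2-SVP in the gas phase.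

How much of their change in bond order have the four bonds made by then? The four forming and breaking bonds have made 52% of their change in bond order at the transition state, on average: by that measure (under 40% early, over 60% late) it is central; where it lies on the way, in per cent of the stretch, is another measure. Is H3, caught between O3 and O8, any further along on one side? H3-O8 and O3-H3 are about equally far along at the transition state. And H6, between C6 and C1? H6-C6 and H6-C1 are about equally far along at the transition state.

Do the two new bonds, H3-O8 and H6-C1, move one after the other? Along the path H3-O8 and H6-C1 change together. And the two that break, O3-H3 and H6-C6? Along the path O3-H3 and H6-C6 change together. Along the path the bonds change in one stage.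

Now H6 and H3 past the saddle point: how far has each moved from C6 and O3 toward C1 and O8? 51% into the stretch of the path in which the bonds change, the electronic energy at B3LYP-D3(BJ)/def2-SVP in the gas phase stands at 27.9 kcal/mol above the complex of the two partners; H6-C1 is 1.23 Å long (bond order 0.63), H3-O8 is 1.04 Å long (0.61), H6-C6 is 1.48 Å long (0.29), O3-H3 is 1.35 Å long (0.26). At 51% of that stretch the path is not yet at its end: the energy there lies 21.9 kcal/mol above the minimum at the product end of the path. The calculation gives a 6.0 kcal/mol reaction energy between the minima at the two ends of the path, in electronic energy at B3LYP-D3(BJ)/def2-SVP in the gas phase.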